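`C[C:8](C)=[CH2:1].C[CH2:3][NH:9]O`

Two methyl groups sit on C8 of `C[C:8](C)=[CH2:1]`, and a double bond joins C8 to the methylene end C1. In `C[CH2:3][NH:9]O`, C3 carries a methyl group, H3 and a further hydrogen, and it is bonded to N9, which carries a hydroxyl group and H9.

What happens between these two molecules? The step as drawn is `C[C:8](C)=[CH2:1].C[CH2:3][NH:9]O>>C/[CH:3]=[N:9]/O.C[CH:8](C)[CH3:1]`. H3 passes from C3 to C8, and H9 passes from N9 to C1. C8-H3 and C1-H9 form, H3-C3 and H9-N9 break. C3-N9 rises to a double bond, and C8-C1 drops to a single bond. C3 keeps its methyl group and one hydrogen, N9 keeps its hydroxyl group, and C8 keeps both methyl groups.

Where was the saddle point of this step found? The search ran at B3LYP-D3(BJ)/def2-SVP, and the minima on both sides were optimised at that level too. At the saddle point the reacting atoms form a ring of six atoms: C8, H3, C3, N9, H9 and C1. Every other level named below is a single point on these optimised structures.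

How high is the barrier, and what does each level make of it? First the convention: energies are given in electronic energy at B3LYP-D3(BJ)/def2-SVP in the gas phase, unless something else is named, and a barrier is counted from the separated molecules. The optimisation level itself yields a 30.2 kcal/mol barrier in electronic energy above the separated molecules at B3LYP-D3(BJ)/def2-SVP in the gas phase. The same basis set with the dispersion term removed from the name yields a 37.0 kcal/mol barrier in electronic energy above the separated molecules at B3LYP/def2-SVP//B3LYP-D3(BJ)/def2-SVP in the gas phase. Another name for the functional and another basis set bring a 41.2 kcal/mol barrier in electronic energy above the separated molecules at M06-2X/def2-TZVP//B3LYP-D3(BJ)/def2-SVP in the gas phase. The remaining single point, on that same basis set, brings a 41.2 kcal/mol barrier in electronic energy above the separated molecules at ωB97M-V/def2-TZVP//B3LYP-D3(BJ)/def2-SVP in the gas phase.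

What separates the two sides of the step at each level? The optimisation level puts the products at a reaction energy of -16.1 kcal/mol in electronic energy between the separate, relaxed molecules of the two sides at B3LYP-D3(BJ)/def2-SVP in the gas phase. The single point with the dispersion term removed has a reaction energy of -16.0 kcal/mol in electronic energy between the separate, relaxed molecules of the two sides at B3LYP/def2-SVP//B3LYP-D3(BJ)/def2-SVP in the gas phase. The next single point has a reaction energy of -13.7 kcal/mol in electronic energy between the separate, relaxed molecules of the two sides at M06-2X/def2-TZVP//B3LYP-D3(BJ)/def2-SVP in the gas phase. The remaining one has a reaction energy of -14.5 kcal/mol in electronic energy between the separate, relaxed molecules of the two sides at ωB97M-V/def2-TZVP//B3LYP-D3(BJ)/def2-SVP in the gas phase.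

How large is each shift in the barrier, level against level? The dispersion term comes up for this one saddle point before the other two names. At B3LYP-D3(BJ)/def2-SVP, in electronic energy, the D3(BJ) dispersion term lowers the barrier, counted from the separated molecules, by 6.8 kcal/mol. Now the level with the first of the other functionals: going from B3LYP-D3(BJ)/def2-SVP to M06-2X/def2-TZVP//B3LYP-D3(BJ)/def2-SVP, in electronic energy in the gas phase, raises the barrier, counted from the separated molecules, by 11.0 kcal/mol. The remaining level stands against the same starting point: going from B3LYP-D3(BJ)/def2-SVP to ωB97M-V/def2-TZVP//B3LYP-D3(BJ)/def2-SVP, in electronic energy in the gas phase, raises the barrier, counted from the separated molecules, by 11.0 kcal/mol.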